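`C[C:7]([O:11][c:5]1[cH:3]c([cH:9][c:4](Br)[cH:12]1)C(Nc1cccc(-c2nnn[nH]2)c1)=O)(C)[CH:8]=[CH2:2]`

The question is how high the barrier of this step is and how long C2-C12 and C7-O11 are at its transition state. The forecaster saw the structures and the bonds that change, and it saw no number of the calculation. The step reads `C[C:7]([O:11][c:5]1[cH:3]c([cH:9][c:4](Br)[cH:12]1)C(Nc1cccc(-c2nnn[nH]2)c1)=O)(C)[CH:8]=[CH2:2]>>c1c(cccc1NC(=O)C1[CH:9]=[C:4](Br)[C@@H:12]([CH2:2][CH:8]=[C:7](C)C)[C:5]([CH:3]=1)=[O:11])-c1nnn[nH]1`. The step is a Claisen rearrangement of an allyl aryl ether.

In the reactant, C7 carries two methyl groups and the vinyl carbon C8, and O11 links C7 to the ring carbon C5. C12 is the ring carbon between C5 and C4, and C4 bears the bromine. In the product, C2-C12 is a new bond and C7-O11 is lost. O11 is the carbonyl oxygen on C5, C8-C7 is drawn as a double bond, and C2-C8 drops to a single bond.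

The forecaster reasoned that the step would give up the benzene ring at a cost in energy. It expected the carbonyl and the new carbon-carbon bond to repay only part of that cost. The forecaster argued that the two methyl groups would make C7 tertiary and weaken C7-O11. They should therefore bring the barrier down relative to the unsubstituted ether. The bromine should slightly hinder the approach of C2 to C12. The forecaster judged the amide group too remote to change much. It pictured a transition state with C7-O11 stretched beyond its length in the parent ether because of the tertiary carbon. It expected C2-C12 to be long as well.

Now the calculation. The energies and structures stem from OrbMol v2, which is a neural network potential. The measure is gas-phase electronic energy, from the minimum on the reactant side, save where noted.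

For this step the computation gives a barrier of 32.6 kcal/mol. The blind forecast of 31.0 kcal/mol for the barrier lies 1.6 kcal/mol under the calculated value. Between the two sides of the step stands a reaction energy of 10.0 kcal/mol, from start to end of the path. One starting conformer lies behind the barrier.

Next come the bonds. The Wiberg bond orders are those of GFN2-xTB. The two bonds named in the reaction show a bond order of 0.33 for C2-C12 at the saddle and a bond order of 0.22 for C7-O11. Around the ring, the calculation gives a bond order of 1.17 for C5-C12, a bond order of 1.26 for C12-C4 and a bond order of 1.18 for C5-C3. The carbonyl bond and its ring partner C4-C9 appear with a bond order of 1.48 for O11-C5 and a bond order of 1.54 for C4-C9. In the allyl chain, the optimised structure shows a bond order of 1.41 for C8-C7 and a bond order of 1.48 for C2-C8.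

The breaking bond shows C7-O11 measuring 1.46 Å at the path's reactant end and C7-O11 measuring 2.19 Å at the saddle. The guess of 2.35 Å for C7-O11 is 0.16 Å longer than the calculated value. For the forming bond, the computation yields C2-C12 measuring 1.57 Å at the path's end and C2-C12 measuring 2.18 Å in the transition structure. The forecast of 2.40 Å for C2-C12 is 0.22 Å longer than the calculated value. The potential was built to copy ωB97M-V in def2-TZVPD. To agree with DFT on like steps, the energy of the saddle point was lowered by three tenths of a kcal/mol.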